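`C[C:7]#[CH:2].COC(=O)C[S:5][OH:6]>>COC(=O)C[S@:5](/[CH:2]=[CH:7]/C)=[O:6]`

`C[C:7]#[CH:2].C1CCC([S:5][OH:6])C1>>C/[CH:7]=[CH:2]/[S@:5](C1CCCC1)=[O:6]`

As drawn, from left to right, either reaction is a syn addition of a sulfenic acid to an alkyne over five centres, giving the vinyl sulfoxide.

The single change between the two structures is the group on S5, the sulfur of the sulfenic acid. The (methoxycarbonyl)methyl member has a methylene carbon there that carries a methyl ester; the cyclopentyl member has a saturated five-membered carbon ring, joined to S5 through one ring carbon. Each sulfenic acid is a sulfur bonded to that group and to a hydroxyl, O6-H6. The partner is propyne in both members: C2 is the terminal alkyne carbon with its hydrogen, and C7 is the internal one, which bears a methyl group. In both members two new bonds form, C2-S5 and C7-H6, and O6-H6 breaks. H6 thus passes from O6 to C7. C7-C2 is triple in propyne and double in the product, and S5-O6 goes from a single to a double bond. The changed group stands directly on S5, an atom that gains a bond, and its own bond to S5 is drawn alike on both sides. The products are vinyl sulfoxides: S5 carries the changed group, O6 as the sulfinyl oxygen, and the propenyl chain through C2, with the methyl group on C7.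

The barriers are told at B3LYP-D3(BJ)/def2-SVP, in the gas phase, all of them; either member's barrier starts from the separated molecules; two barriers that lie 1.0 kcal/mol or less apart count as too close to call; both kinds of energy are asked on one set of geometries, optimised at B3LYP-D3(BJ)/def2-SVP, with the harmonic frequencies from there; a free energy here means 298.15 K and an ideal gas at 1 atm for every molecule; at the saddle point the two molecules move as one: of two molecules' translation and rotation only one molecule's is left, and the free energy counts that loss where the electronic energy does not.

The barriers in electronic energy are 13.7 kcal/mol for the (methoxycarbonyl)methyl member and 11.1 kcal/mol for the cyclopentyl member; between the two lies a gap of 2.6 kcal/mol, the cyclopentyl member being the lower.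

In free energy the calculation gives 23.8 kcal/mol for the (methoxycarbonyl)methyl member and 20.7 kcal/mol for the cyclopentyl member: the cyclopentyl member has the lower one, by 3.1 kcal/mol.

The (methoxycarbonyl)methyl member's barrier moves by +10.1 kcal/mol from electronic energy to free energy, the cyclopentyl member's by +9.6 kcal/mol; the gap, the cyclopentyl member's barrier less the (methoxycarbonyl)methyl member's, goes from -2.6 kcal/mol to -3.1 kcal/mol: a move of 0.5 kcal/mol.

For the 212 pairs counted in this class, which 169 reactions make up, a gap moves by 0.3 kcal/mol in the median where a barrier moves by 10.8 kcal/mol (sizes alone), and by 0.7 kcal/mol or less in eight pairs of ten; counted over the 99 pairs whose gap is called in electronic energy: the same order in free energy in 86, the other order in none, too close to call in 13; this pair is one of those counted.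

Turning to a further pair of the class, carry the gap over from electronic energy to free energy unchanged and allow 0.7 kcal/mol, which covers eight cases of ten; a single barrier is another matter: its median move, 10.8 kcal/mol, is at least twice the gap's, 0.3 kcal/mol; how true the harmonic treatment is lies outside these numbers.

The gap of this pair moves by 0.5 kcal/mol, which lies within the 0.7 kcal/mol of eight in ten; the pair's order holds: the cyclopentyl member has the lower barrier in electronic energy and in free energy.

How often such an estimate holds was counted on some computed cases of the class; for further cases it may hold less often.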